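Let us start with what stands on the board. Here is `C/[N+:7]([CH2-:2])=[CH:4]/C`, and here is `CCO[C:5]#[CH:8]`. Look at the reacting atoms of the three-atom unit. N7 sits in the middle and carries a methyl group. C4 at one end carries a methyl group and a hydrogen. C2 at the other end is a bare methylene. As drawn, N7 is formally positive and C2 formally negative. Now the alkyne: C5 carries the ethoxy group through its oxygen, and C8 carries a hydrogen. So each partner has one substituted carbon and one unsubstituted carbon at its reacting ends, and that gives us a fork.

Two pairings are open to us. We can join the substituted carbon C4 to the substituted carbon C5, and the methylene C2 to C8: `C/[N+:7]([CH2-:2])=[CH:4]/C.CCO[C:5]#[CH:8]>>CCO[C:5]1=[CH:8][CH2:2][N:7](C)[C@@H:4]1C`. We call this the substituted carbon at substituted carbon path. Or we can join C4 to C8 and C2 to C5: `C/[N+:7]([CH2-:2])=[CH:4]/C.CCO[C:5]#[CH:8]>>CCO[C:5]1=[CH:8][C@@H:4](C)[N:7](C)[CH2:2]1`. That is the substituted carbon at unsubstituted carbon path. Two bonds form on either path, and on either path a ring of five atoms closes, holding C2, N7, C4, C5 and C8. On both paths C4-N7 drops to a single bond and C5-C8 drops to a double bond. What differs is where the ethoxy group and the methyl on C4 end up. In the product of the substituted carbon at substituted carbon path they sit on neighbouring ring atoms; in the other product, C8 stands between them.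

What would one expect from these structures alone? The forecaster reasoned that the methyl group on C4 would push electron density onto that carbon. It reasoned, probably mistakenly, that C4 would then carry the large coefficient in the occupied frontier orbital, while C2 would carry the large one in the empty orbital; a donor on C4 tends to put the larger occupied coefficient on C2 and the larger empty one on C4. The forecaster thought that the ethoxy group would place the large occupied coefficient on C8 and the large empty coefficient on C5. Matching those ends as the forecaster assigned them should pair C4 with C5 and C2 with C8, in either direction of frontier matching. The methyl on C4 and the ethoxy group on C5 would come close to each other at the forming bond on that path, and the forecaster judged that this would only trim the electronic preference. The forecaster expected that the substituted carbon at substituted carbon path would have the lower barrier.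

The level is ωB97M-V/def2-TZVP//B3LYP-D3(BJ)/def2-SVP in the gas phase, the energies are given in electronic energy and a barrier is counted from the separated molecules, unless something else is named. As for the two barriers, the blind forecast that the substituted carbon at substituted carbon path would have the lower barrier does not hold: the barrier in electronic energy above the separated molecules at ωB97M-V/def2-TZVP//B3LYP-D3(BJ)/def2-SVP in the gas phase on the substituted carbon at unsubstituted carbon path, 1.2 kcal/mol, and that on the substituted carbon at substituted carbon path, 1.3 kcal/mol, are about the same. Set side by side, the barrier in electronic energy above the separated molecules at ωB97M-V/def2-TZVP//B3LYP-D3(BJ)/def2-SVP in the gas phase of the substituted carbon at substituted carbon path and that of the substituted carbon at unsubstituted carbon path lie 0.1 kcal/mol apart, which counts as about the same. The substituted carbon at unsubstituted carbon path and the substituted carbon at substituted carbon path lie too close to name a winner.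

Now we walk up to the saddle points themselves. By bond order is meant the Wiberg bond order in the IAO basis, by charge the IAO charge, at B3LYP-D3(BJ)/def2-SVP. Where on the path do the two transition states stand? The transition state is early in both paths. And the progress of the new bonds, with the charges on the two ends of the three-atom unit? The two paths are about the same in the mean share of their change in bond order that the two forming bonds have made, the charge on C4 and the charge on C2, all at the transition state. Next we ask how evenly the two new bonds are made on each path. On that question, the synchronicity at the transition state of the substituted carbon at unsubstituted carbon path, 0.83, is smaller than that at the transition state of the substituted carbon at substituted carbon path, 0.89. Naming the bonds, C4-C5 and C2-C8 are about equally far along at the transition state of the substituted carbon at substituted carbon path.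

Now the two alkyne carbons. The optimised structure on the substituted carbon at substituted carbon path has a charge of 0.11 e on C5 at the transition state of the substituted carbon at substituted carbon path and a charge of -0.39 e on C8. On the substituted carbon at unsubstituted carbon path we read a charge of 0.12 e on C5 at the transition state of the substituted carbon at unsubstituted carbon path and a charge of -0.40 e on C8.

Now the products of the two paths, `CCOC1=CCN(C)[C@@H]1C` and `CCOC1=C[C@@H](C)N(C)C1`. The reaction energy in electronic energy between the separate, relaxed molecules of the two sides at ωB97M-V/def2-TZVP//B3LYP-D3(BJ)/def2-SVP in the gas phase on the substituted carbon at unsubstituted carbon path, -95.8 kcal/mol, and that on the substituted carbon at substituted carbon path, -96.1 kcal/mol, are about the same. Last, a second reading of the two barriers. The barrier in electronic energy above the separated molecules at B3LYP-D3(BJ)/def2-SVP in the gas phase on the substituted carbon at unsubstituted carbon path, -1.0 kcal/mol, and that on the substituted carbon at substituted carbon path, -0.8 kcal/mol, are about the same.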